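`COC(OC)[C:3]1=[C:6](C#N)[C@H:2]2O[C@@H:9]1[CH:1]=[CH:8]2>>COC(OC)[C:3]#[C:6]C#N.o1[cH:2][cH:8][cH:1][cH:9]1`

`COc1ccccc1[C:3]1=[C:6](C#N)[C@H:2]2O[C@@H:9]1[CH:1]=[CH:8]2>>COc1ccccc1[C:3]#[C:6]C#N.o1[cH:2][cH:8][cH:1][cH:9]1`

The two reactions shown share their class: either one, taken from left to right as drawn, is a retro-Diels-Alder loss of an alkyne from a 7-oxanorbornadiene to a furan.

The dimethoxymethyl member and the 2-methoxyphenyl member share their skeleton and one product. On the left-hand side of each stands one bicyclic molecule. Its two bridgehead carbons, C2 and C9, are tied to each other by three links: through the ring oxygen, through the double bond between C3 and C6, and through the double bond between C1 and C8. C2 is bonded to C6 and C8, and C9 to C3 and C1. A cyano group sits on C6.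

On the right-hand side of each stand two separate molecules. One is furan, built from the ring oxygen with C2, C8, C1 and C9. The other is an open-chain alkyne, with C3 and C6 as its triple-bonded carbons.

Set the two sides against each other. C2-C6 and C9-C3 are gone, and nothing joins the two fragments any more. C2-C8 and C1-C9 each rise to a double bond. C8-C1 drops to a single bond. C3-C6 rises to a triple bond.

The one group that is changed stands on C3. In the dimethoxymethyl member, C3 carries a carbon with two methoxy groups. In the 2-methoxyphenyl member, C3 carries a benzene ring with a methoxy group on the ring position next to the point of attachment. C3 is itself an atom whose bonds change. On the left-hand side the group sits on this ring carbon, and on the right-hand side on this end of the alkyne.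

The four reaction energies are electronic energies, computed at B3LYP-D3(BJ)/def2-SVP; right-hand side less left-hand side, taken between the separate, relaxed molecules of the two sides: that is either member's reaction energy; a difference of 1.0 kcal/mol or less is too close to call; above that, the lower reaction energy is the more negative or less positive one; the structures of reactants and products were optimised once, in the gas phase, and both media use them. In the gas phase, 17.0 kcal/mol is computed as the reaction energy of the dimethoxymethyl member, 13.8 kcal/mol as that of the 2-methoxyphenyl member; the 2-methoxyphenyl member's reaction energy is the lower of the two, by 3.2 kcal/mol. The dimethoxymethyl member's reaction energy in a conductor-like polarizable continuum model of toluene amounts to 17.4 kcal/mol, the 2-methoxyphenyl member's to 13.8 kcal/mol; the difference comes to 3.6 kcal/mol, and the lower value belongs to the 2-methoxyphenyl member. The 2-methoxyphenyl member's reaction energy less the dimethoxymethyl member's equals the energy of an exchange on paper, in which the 2-methoxyphenyl member's reaction runs forwards and the dimethoxymethyl member's backwards. From the gas phase to the conductor-like model of toluene, +0.4 kcal/mol is the shift of the dimethoxymethyl member's reaction energy and 0.0 kcal/mol that of the 2-methoxyphenyl member's; the difference reads -3.2 kcal/mol in the gas phase and -3.6 kcal/mol in the conductor-like model of toluene and so changes by 0.4 kcal/mol. For 202 pairs from 157 reactions of the class, this change of medium shifts a reaction energy by 0.6 kcal/mol and the difference within a pair by 0.2 kcal/mol, median sizes; in eight pairs out of ten the difference changes by at most 0.4 kcal/mol; a lower member can be named in the gas phase in 108 pairs: in the conductor-like model of toluene the same member is lower in 101, the other in none, and the call is too close in 7; this pair was itself counted. On a further pair from this class, estimate the difference in the conductor-like model of toluene by the one in the gas phase; eight times out of ten the two lie within 0.4 kcal/mol; in 101 of the 108 ranked pairs the lower member stays the same; one reaction energy alone shifts by 0.6 kcal/mol in the median, at least double the 0.2 kcal/mol of a difference; the 0.4 kcal/mol reflects how the differences scatter, not how accurate the continuum model is. This pair: a change of 0.4 kcal/mol in the difference, within the 0.4 kcal/mol that covers eight pairs in ten; in the gas phase as in the conductor-like model of toluene, the lower reaction energy belongs to the 2-methoxyphenyl member.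

How often such an estimate holds was counted on some computed cases of the class; for further cases it may hold less often.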